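In `N[O:5][CH2:3][NH:7][CH:1]=O` the methylene carbon C3 stands between two heteroatoms: the oxygen O5, which carries an amino group on its other side, and the nitrogen N7, which bears one hydrogen and the formyl carbon C1. C1 in turn holds a carbonyl oxygen and a hydrogen. The chain O5, C3, N7, C1 is thus continuous, and its two ends, O5 and C1, are not bonded to each other in the reactant.

The products are `[NH:7]=[CH2:3]` and `N[O:5][CH:1]=O`. Reading one side against the other gives the changes. C1-O5 forms, so the formyl group passes from nitrogen to oxygen. N7-C1 breaks, and C3-O5 breaks, which frees the methylene unit with its nitrogen. C3-N7 rises to a double bond, and the fragment leaves as an imine. All four changes lie on the same four atoms. At the saddle point the reacting atoms form a ring of four atoms, made of C1, O5, C3 and N7. The whole event is written `N[O:5][CH2:3][NH:7][CH:1]=O>>[NH:7]=[CH2:3].N[O:5][CH:1]=O`.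

The saddle point and the minima on both sides of it were optimised at B3LYP-D3(BJ)/def2-SVP; every other level enters as a single point on those geometries. Two questions are open. How high is the barrier for exchanging two bonds across this ring at the level of the optimisation? What do the other levels give for the same saddle point?

An energy needs its convention beforehand: barriers are counted from the minimum at the reactant end of the path; unless something else is named they are given in electronic energy, in the gas phase, at B3LYP-D3(BJ)/def2-SVP. For the climb out of the reactant minimum the optimisation yields a 59.2 kcal/mol barrier in electronic energy above the minimum at the reactant end of the path at B3LYP-D3(BJ)/def2-SVP in the gas phase. With the same basis set, the next level returns a 60.2 kcal/mol barrier in electronic energy above the minimum at the reactant end of the path at B3LYP/def2-SVP//B3LYP-D3(BJ)/def2-SVP in the gas phase. Then come the two levels with the other basis set, the one giving a 67.7 kcal/mol barrier in electronic energy above the minimum at the reactant end of the path at M06-2X/def2-TZVP//B3LYP-D3(BJ)/def2-SVP in the gas phase. The other assigns the step a 65.5 kcal/mol barrier in electronic energy above the minimum at the reactant end of the path at ωB97M-V/def2-TZVP//B3LYP-D3(BJ)/def2-SVP in the gas phase.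

The reaction energy is a separate matter, from the two minima alone. The calculation finds a 21.4 kcal/mol reaction energy in electronic energy between the minima at the two ends of the path at B3LYP-D3(BJ)/def2-SVP in the gas phase. The second level has a 21.1 kcal/mol reaction energy in electronic energy between the minima at the two ends of the path at B3LYP/def2-SVP//B3LYP-D3(BJ)/def2-SVP in the gas phase. The third comes to a 20.8 kcal/mol reaction energy in electronic energy between the minima at the two ends of the path at M06-2X/def2-TZVP//B3LYP-D3(BJ)/def2-SVP in the gas phase, and the fourth to a 19.5 kcal/mol reaction energy in electronic energy between the minima at the two ends of the path at ωB97M-V/def2-TZVP//B3LYP-D3(BJ)/def2-SVP in the gas phase.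

There remain the shifts of the barrier, taken in the same order of levels. Set against B3LYP-D3(BJ)/def2-SVP, B3LYP/def2-SVP//B3LYP-D3(BJ)/def2-SVP moves the barrier, counted from the minimum at the reactant end of the path, by 1.0 kcal/mol, which counts as about the same, both in electronic energy in the gas phase. Set against B3LYP-D3(BJ)/def2-SVP, M06-2X/def2-TZVP//B3LYP-D3(BJ)/def2-SVP raises the barrier, counted from the minimum at the reactant end of the path, by 8.5 kcal/mol, both in electronic energy in the gas phase. Set against B3LYP-D3(BJ)/def2-SVP, ωB97M-V/def2-TZVP//B3LYP-D3(BJ)/def2-SVP raises the barrier, counted from the minimum at the reactant end of the path, by 6.3 kcal/mol, both in electronic energy in the gas phase.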